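Bonds to make and break, read off the labels in `Fc1ccc([NH2+:6][BH3-:3])cc1.C/[CH:2]=[N:7]/C>>Fc1ccc([NH:6][BH2:3])cc1.C[CH2:2][NH:7]C`: H6-N7 and H3-C2 form, H6-N6 and B3-H3 break. As drawn, from left to right, this step is a transfer of two hydrogens from an amine borane to an imine. The amine borane is `Fc1ccc([NH2+:6][BH3-:3])cc1`. N6 carries the aromatic ring, B3, H6 and one unnamed hydrogen, and it is drawn with a formal plus charge. B3 carries N6, H3 and two unnamed hydrogens, and it is drawn with a formal minus charge. The ring has six carbons, with fluorine para to N6. Beyond N6, the boron has hydrogens and nothing else as substituents. The imine is `C/[CH:2]=[N:7]/C`. C2 carries a methyl group, one hydrogen and the double bond to N7. N7 carries the second methyl group and no hydrogen, and neither atom has a formal charge. H3 and H6 stand on neighbouring atoms, B3 and N6, and the two atoms that take them up, C2 and N7, are neighbours as well. H3 passes from B3 to C2, H6 passes from N6 to N7, and C2-N7 drops to a single bond. The aromatic ring, its fluorine and both methyl groups stay as drawn. New in the amine `C[CH2:2][NH:7]C`: C2 is a methylene carbon bearing the former H3, and N7 bears the former H6. New in `[BH2:3][NH:6]c1ccc(F)cc1`: both formal charges are gone, N6 has one hydrogen left, and B3 has two. Barriers from the separated molecules, in electronic energy, in the gas phase, on geometries optimised at B3LYP-D3(BJ)/def2-SVP. 2.2 kcal/mol at B3LYP-D3(BJ)/def2-SVP, 9.9 kcal/mol at ωB97M-V/def2-TZVP: this step's barrier moves by +7.7 kcal/mol between the two. For that change the class's median is +7.1 kcal/mol over 44 steps computed alike; eight of ten lie between +6.5 kcal/mol and +8.5 kcal/mol; this step lies inside that span. What to allow for on a next step of this class computed alike: 1.4 kcal/mol around the barrier at B3LYP-D3(BJ)/def2-SVP with the class's median added, as in eight of ten or more of these steps. Tried on this step: 9.3 kcal/mol expected, 9.9 kcal/mol found at ωB97M-V/def2-TZVP: off by 0.6 kcal/mol, inside the allowance.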